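Methyl member: `Fc1cc(F)cc([C:8]([CH:10]=[C:6]=[O:4])=[O:3])c1.C[CH:1]=[O:9]>>C[C@H:1]1[O:3][C:8](c2cc(F)cc(F)c2)=[CH:10][C:6](=[O:4])[O:9]1`

Hydrogen member: `Fc1cc(F)cc([C:8]([CH:10]=[C:6]=[O:4])=[O:3])c1.[CH2:1]=[O:9]>>Fc1cc(F)cc([C:8]2=[CH:10][C:6](=[O:4])[O:9][CH2:1][O:3]2)c1`

The two reactions shown share their class: either one, taken from left to right as drawn, is a [4+2] cycloaddition of an alpha-oxoketene with a carbonyl compound to a 1,3-dioxin-4-one.

Common to both members: the alpha-oxoketene on the left-hand side. Reading it off the drawing, a difluorophenyl ring sits on C8, C8 is double-bonded to O3 and single-bonded to C10, C10 is double-bonded to C6, and C6 carries O4. Its partner on the left is a carbonyl compound, with C1 double-bonded to O9. The right-hand side of each reaction is one molecule, and its six-membered ring runs O3, C8, C10, C6, O9, C1 and back to O3.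

Now the bond changes, identical for the two members. Two bonds form: O3-C1 and C6-O9. Nothing breaks outright, but three double bonds of the left-hand side are gone: O3-C8 drops to a single bond, C10-C6 drops to a single bond, and C1-O9 drops to a single bond. C8-C10 rises to a double bond, which puts one carbon-carbon double bond in the ring.

The one group that changes is on C1. In the methyl member, C1 carries a methyl group and a hydrogen; in the hydrogen member, the methyl group is replaced by a hydrogen and C1 carries two hydrogens. Note where it sits: directly on an atom whose bonds change, on both sides. On the left C1 is the carbonyl carbon, and on the right it is the ring carbon between O3 and O9.

A reaction energy is, for both members, the difference between the separate, relaxed molecules of the two sides, left-hand side subtracted from right-hand side; only the kind of energy changes; level and medium stay B3LYP-D3(BJ)/def2-SVP and the gas phase; the four numbers rest on the structures optimised at B3LYP-D3(BJ)/def2-SVP, on which the harmonic frequencies are computed at the same level; reaction energies are ranked with their signs, the more negative being the lower, and not ranked at 1.0 kcal/mol or less apart; free energy is meant at 298.15 K, with each molecule as an ideal gas at 1 atm; two molecules end as one in both reactions: translation and rotation are given up for vibration, a loss of entropy that the free energy counts and the electronic energy does not.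

The reaction energies in electronic energy are -34.3 kcal/mol (the methyl member) and -36.5 kcal/mol (the hydrogen member); the two differ by 2.2 kcal/mol, with the hydrogen member the lower.

The methyl member has a reaction energy of -14.5 kcal/mol in free energy, the hydrogen member one of -17.3 kcal/mol: a difference of 2.8 kcal/mol, and the hydrogen member lies lower.

The difference, the hydrogen member's reaction energy less the methyl member's, is what a formal exchange would cost or give: the hydrogen member's reaction forwards together with the methyl member's backwards.

From electronic energy to free energy, +19.8 kcal/mol is the shift of the methyl member's reaction energy and +19.2 kcal/mol that of the hydrogen member's; the difference was -2.2 kcal/mol and becomes -2.8 kcal/mol: a change of 0.6 kcal/mol.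

From 468 reactions of this class 824 pairs were formed and counted: a reaction energy shifts by 19.7 kcal/mol in the median, a difference by 0.4 kcal/mol (sizes only); eight in ten differences change by 0.8 kcal/mol at most; of 551 pairs with a lower member in electronic energy, that member is still the lower in free energy in 498, the other one in 3, and the call is too close in 50; this pair was itself counted.

If a further pair from the class is to be judged, no correction is applied: the difference in electronic energy is taken over in free energy, and eight times out of ten that misses by 0.8 kcal/mol or less; in 498 of the 551 ranked pairs the lower member stays the same; one reaction energy alone shifts by 19.7 kcal/mol in the median, at least double the 0.4 kcal/mol of a difference; what is measured is the change of the kind of energy, not the error of the harmonic treatment.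

Carried over unchanged, this pair's difference would be off by 0.6 kcal/mol, within the 0.8 kcal/mol allowed; in electronic energy as in free energy, the lower reaction energy belongs to the hydrogen member.

How often such an estimate holds was counted on some computed cases of the class; for further cases it may hold less often.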